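`CO[C:6]1=[CH:5][C:7](=O)[C@@H:8]1CC#N>>CO/[C:6]([CH:5]=[C:7]=O)=[CH:8]/CC#N`

`CO[C:6]1=[CH:5][C:7](=O)[C@@H:8]1Cl>>CO/[C:6]([CH:5]=[C:7]=O)=[CH:8]/Cl`

The pair shown is made of two reactions of a single class: from left to right as drawn, an electrocyclic ring opening of a cyclobutenone to a vinylketene each time.

The cyanomethyl member and the chloro member start from the same kind of molecule, a four-membered carbon ring carrying a methoxy group and a ketone carbonyl. On the left-hand side of each, the ring runs from C5 to C6, on to C8, on to C7 and back to C5, with the methoxy group on C6, the carbonyl on C7 and a double bond between C5 and C6. On the right-hand side of each stands an open chain, the vinylketene, and the ring is gone. The bond changes are the same in both members. C7-C8 breaks. C5-C7 rises to a double bond, and C7 now carries a double bond to C5 and one to its oxygen. C6-C8 rises to a double bond. C5-C6 drops to a single bond. The one group that is changed sits on C8: a cyanomethyl group in the cyanomethyl member, a chlorine atom in the chloro member. On the left-hand side it stands directly on C8, a ring carbon whose bond to C7 breaks. On the right-hand side it stands on that same atom, now one end of the double bond to C6.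

Both reaction energies are defined alike: the difference between the reactant and the product, each at its lowest located minimum, with the left-hand side subtracted; the reaction energies compared are electronic ones, for the gas phase; lower means more negative or less positive, and a lower member is named only where the two differ by more than 1.0 kcal/mol; the same structures, those optimised at B3LYP-D3(BJ)/def2-SVP, are used at both levels.

At B3LYP-D3(BJ)/def2-SVP the reaction energy of the cyanomethyl member is 2.2 kcal/mol and that of the chloro member 0.3 kcal/mol; the difference comes to 1.9 kcal/mol, and the lower value belongs to the chloro member.

The reaction energies at B3LYP-D3(BJ)/def2-TZVP are 0.5 kcal/mol (the cyanomethyl member) and -0.5 kcal/mol (the chloro member); with a difference of 1.0 kcal/mol no lower member is named.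

The difference, the chloro member's reaction energy less the cyanomethyl member's, is itself a reaction energy: that of a formal exchange, the chloro member's reaction run forwards and the cyanomethyl member's run backwards.

On going from B3LYP-D3(BJ)/def2-SVP to B3LYP-D3(BJ)/def2-TZVP the reaction energy of the cyanomethyl member shifts by -1.7 kcal/mol, the one of the chloro member by -0.8 kcal/mol: the difference goes from -1.9 kcal/mol to -1.0 kcal/mol, a change of 0.9 kcal/mol.

Within the class (350 counted pairs from 307 reactions), a reaction energy shifts by 1.9 kcal/mol in the median, a difference by 0.7 kcal/mol (sizes only); eight in ten differences change by 1.4 kcal/mol at most; of 259 pairs with a lower member at B3LYP-D3(BJ)/def2-SVP, that member is still the lower at B3LYP-D3(BJ)/def2-TZVP in 220, the other one in none, and the call is too close in 39; this pair is part of that count.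

If a further pair from the class is to be judged, no correction is applied: the difference at B3LYP-D3(BJ)/def2-SVP is taken over at B3LYP-D3(BJ)/def2-TZVP, and eight times out of ten that misses by 1.4 kcal/mol or less; in 220 of the 259 ranked pairs the lower member stays the same; the 0.7 kcal/mol of a difference compares with 1.9 kcal/mol for a reaction energy on its own: at least double; agreement between the two settings is counted; the accuracy of either level is a separate matter.

In this pair the difference changes by 0.9 kcal/mol, within the rule's 1.4 kcal/mol; at B3LYP-D3(BJ)/def2-SVP the lower reaction energy belongs to the chloro member; at B3LYP-D3(BJ)/def2-TZVP the call is too close.

How often such an estimate holds was counted on some computed cases of the class; for further cases it may hold less often.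

The reaction energies are better taken from ωB97M-V/def2-TZVP, which on the same geometries gives +4.4 kcal/mol for the cyanomethyl member and +3.2 kcal/mol for the chloro member. In electronic energy the step for the chloro member is therefore uphill, not downhill.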